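The question is how high the barrier of the step `CC(=O)[C:3](C)=[N+:9]=[N-:2].C[C:5]#[C:1]C1OCCO1>>CC(=O)[C@@:3]1(C)[N:9]=[N:2][C:1](C2OCCO2)=[C:5]1C` lies and which numbers can stand for it. C3 carries a methyl group and an acetyl group and is joined to N9, and N2 stands at the end of the diazo chain. On the alkyne, C5 carries a methyl group and C1 carries a cyclic acetal. Two bonds form, C3-C5 and N2-C1, and C3 becomes a quaternary carbon in a five-membered ring. As drawn, C3-N9 drops to a single bond and C5-C1 to a double bond.

As drawn, from left to right, this step is a 1,3-dipolar cycloaddition of a diazo compound to an alkyne.

The calculation follows a transition state in which the acetyl carbonyl group is s-trans to the C3-N9 double bond, and there the reacting atoms form a ring of five atoms.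

From the structures one would expect a sluggish diazo partner. The forecaster reasoned that conjugation with the acetyl group would stabilize the reactant. It judged that the methyl group and the acetal would be mild donors (a mistake for the acetal, which is a mild inductive acceptor) and that the alkyne would be only weakly activated. The forecaster expected a weak electronic match with the diazo partner as well. The groups around the new quaternary C3 should also raise the barrier somewhat. For the whole step the forecaster reasoned that two new bonds and a conjugated ring, gained for one alkyne bond and the cumulated diazo system, would make the reaction downhill. It expected the lost conjugation of the acetyl group with C3 and the quaternary centre to trim that release.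

Unless something else is named, barriers are counted from the complex of the two partners and given in electronic energy, in the gas phase, at ωB97M-V/def2-TZVP//B3LYP-D3(BJ)/def2-SVP. The answer to the question is a barrier of 23.7 kcal/mol above the complex of the two partners, in electronic energy at ωB97M-V/def2-TZVP//B3LYP-D3(BJ)/def2-SVP in the gas phase. The blind forecast of 24.0 kcal/mol for the barrier in electronic energy above the complex of the two partners at ωB97M-V/def2-TZVP//B3LYP-D3(BJ)/def2-SVP in the gas phase lies 0.3 kcal/mol over the calculated value and counts as a hit.

The same geometries can be taken to other levels. With the saddle point and the minima on both sides kept as optimised at B3LYP-D3(BJ)/def2-SVP, the barrier in electronic energy above the complex of the two partners in the gas phase comes to 22.8 kcal/mol at B3LYP-D3(BJ)/def2-SVP, 21.3 kcal/mol at B3LYP-D3(BJ)/6-31G(d), 23.6 kcal/mol at B3LYP-D3(BJ)/def2-TZVP, 26.3 kcal/mol at ωB97X-D/def2-TZVP and 23.7 kcal/mol at ωB97M-V/def2-TZVP. Each of these values can then be set against the level of the geometries. With B3LYP-D3(BJ)/def2-SVP as the reference, B3LYP-D3(BJ)/6-31G(d)//B3LYP-D3(BJ)/def2-SVP gives a barrier, counted from the complex of the two partners, that is 1.5 kcal/mol lower, in electronic energy in the gas phase. Next, with B3LYP-D3(BJ)/def2-SVP as the reference, B3LYP-D3(BJ)/def2-TZVP//B3LYP-D3(BJ)/def2-SVP moves the barrier, counted from the complex of the two partners, by no more than 0.8 kcal/mol, in electronic energy in the gas phase: the two values count as about the same. Finally, with B3LYP-D3(BJ)/def2-SVP as the reference, ωB97X-D/def2-TZVP//B3LYP-D3(BJ)/def2-SVP gives a barrier, counted from the complex of the two partners, that is 3.5 kcal/mol higher, in electronic energy in the gas phase.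

Solvent comes last. Going from the gas phase to a conductor-like polarizable continuum model of acetonitrile at B3LYP-D3(BJ)/def2-SVP, in electronic energy, moves the barrier, counted from the complex of the two partners, by 0.1 kcal/mol: the two values count as about the same. In the same way, going from the gas phase to the SMD (solvation model based on density) continuum model of acetonitrile at B3LYP-D3(BJ)/def2-SVP, in electronic energy, moves the barrier, counted from the complex of the two partners, by 0.2 kcal/mol: the two values count as about the same. For a second solvent, going from the gas phase to a conductor-like polarizable continuum model of toluene at B3LYP-D3(BJ)/def2-SVP, in electronic energy, moves the barrier, counted from the complex of the two partners, by 0.0 kcal/mol: the two values count as about the same. Likewise, going from the gas phase to the SMD (solvation model based on density) continuum model of toluene at B3LYP-D3(BJ)/def2-SVP, in electronic energy, moves the barrier, counted from the complex of the two partners, by 0.1 kcal/mol: the two values count as about the same.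

The step ends in a reaction energy that comes to -37.9 kcal/mol between the minima at the two ends of the path, in electronic energy at B3LYP-D3(BJ)/def2-SVP in the gas phase. The calculation adds a reaction energy that comes to -44.1 kcal/mol between the minima at the two ends of the path, in electronic energy at ωB97M-V/def2-TZVP//B3LYP-D3(BJ)/def2-SVP in the gas phase. The blind forecast of -38.0 kcal/mol for the reaction energy in electronic energy between the minima at the two ends of the path at ωB97M-V/def2-TZVP//B3LYP-D3(BJ)/def2-SVP in the gas phase lies 6.1 kcal/mol over the calculated value.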